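What can be read off the drawings before any number is trusted? The methoxy member is `Cl[c:4]1o[cH:1][cH:6][cH:9]1.CO/[CH:8]=[CH:7]/C=O>>CO[C@@H:8]1[C@@:4]2(Cl)O[C@H:1]([CH:6]=[CH:9]2)[C@H:7]1C=O`. The ethyl member, `Cl[c:4]1o[cH:1][cH:6][cH:9]1.CC/[CH:8]=[CH:7]/C=O>>CC[C@@H:8]1[C@@:4]2(Cl)O[C@H:1]([CH:6]=[CH:9]2)[C@H:7]1C=O`, differs in one group, the one on C8. In `Cl[c:4]1o[cH:1][cH:6][cH:9]1`, C4 bears the chlorine and C1 a hydrogen. In `CO/[CH:8]=[CH:7]/C=O`, C7 bears the formyl group and C8 bears the methoxy group. The varied group therefore sits directly on an atom that gains a bond. Two bonds form, C4-C8 and C1-C7. As drawn, C8-C7 drops to a single bond, C4-C9 and C6-C1 drop to single bonds, and C9-C6 rises to a double bond.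

What should such a change do to the barrier? The forecaster reasoned that an ethyl group on C8 would be a mild donor with no conjugation into the alkene. The forecaster judged that a methoxy group would be a strong donor conjugated with the alkene and the carbonyl. It reasoned that this would make C8 less electrophilic and the partner a weaker acceptor. The forecaster expected push-pull conjugation to stabilize the separated methoxy partner, and it expected part of that to be lost as C8 pyramidalizes. The forecaster concluded that the ethyl member would have the lower barrier, and it guessed a size for the gap.

Here the level is ωB97M-V/def2-TZVP//B3LYP-D3(BJ)/def2-SVP in the gas phase, energies are told in electronic energy and a barrier is measured from the separated molecules, save where something else is named. On the direction of the effect, the blind forecast that the ethyl member would have the lower barrier holds: the barrier in electronic energy above the separated molecules at ωB97M-V/def2-TZVP//B3LYP-D3(BJ)/def2-SVP in the gas phase for the methoxy member, 25.8 kcal/mol, is higher than that for the ethyl member, 20.6 kcal/mol. The blind forecast of 3.5 kcal/mol for the gap by which the ethyl member would lie below the other, both barriers taken in electronic energy above the separated molecules at ωB97M-V/def2-TZVP//B3LYP-D3(BJ)/def2-SVP in the gas phase, came out 1.7 kcal/mol too small, which counts as a hit.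

How far apart do the two barriers stand, then? The barrier in electronic energy above the separated molecules at ωB97M-V/def2-TZVP//B3LYP-D3(BJ)/def2-SVP in the gas phase of the methoxy member lies 5.2 kcal/mol above that of the ethyl member.

What has to be known next is what the transition states look like, and for that a convention is needed: by bond order is meant the Wiberg bond order in the IAO basis, by charge the IAO charge, at B3LYP-D3(BJ)/def2-SVP. C4-C8 is the bond that ends on the changed atom, and the one to ask about now. The two members are about the same in the share of its change in bond order that C4-C8 has made, the charge on C1 and the charge on C7, all at the transition state.

What of the other new bond, C1-C7? The share of its change in bond order that C1-C7 has made at the transition state of the methoxy member, 41%, is larger than that at the transition state of the ethyl member, 33%. Within the ethyl member, C4-C8 is further along than C1-C7 at the transition state of the ethyl member. And where on the path do the two saddle points stand? The transition state is central in both members.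

Does the changed atom itself carry the same charge in both? The charge on C8 at the transition state of the ethyl member, -0.10 e, is more negative than that at the transition state of the methoxy member, 0.08 e. And C4, at the other end of that new bond? The charge on C4 at the transition state of the ethyl member, 0.17 e, is more positive than that at the transition state of the methoxy member, 0.13 e.

Where does the step end? The reaction energy in electronic energy between the separate, relaxed molecules of the two sides at ωB97M-V/def2-TZVP//B3LYP-D3(BJ)/def2-SVP in the gas phase for the methoxy member, -7.6 kcal/mol, is higher than that for the ethyl member, -14.5 kcal/mol.

One check remains: does the comparison of the barriers lean on the choice of method? The barrier in electronic energy above the separated molecules at B3LYP-D3(BJ)/def2-SVP in the gas phase for the ethyl member, 16.6 kcal/mol, is lower than that for the methoxy member, 22.1 kcal/mol.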